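`COC(=O)O[C:2]1=[CH:3][C@H:1](c2ccccc2)[N:9]=[N:6][CH2:7]1>>COC(=O)O[C:2](/[CH:3]=[CH:1]\c1ccccc1)=[CH2:7].[N:9]#[N:6]`

`COC[C:2]1=[CH:3][C@H:1](c2ccccc2)[N:9]=[N:6][CH2:7]1>>COC[C:2](/[CH:3]=[CH:1]\c1ccccc1)=[CH2:7].[N:9]#[N:6]`

The two reactions drawn here belong to one class: read from left to right, each is a retro-Diels-Alder loss of dinitrogen from a 3,6-dihydropyridazine to a diene.

The single change between the two structures is the group on C2: the methoxycarbonyloxy member carries a methoxycarbonyloxy group there, bound through an oxygen atom, and the methoxymethyl member carries a methoxymethyl group, bound through a methylene carbon. Each reactant is a six-membered ring of C2, C3, C1, N9, N6 and C7, with a double bond between N6 and N9 and another between C2 and C3. C7 is a ring methylene, and C1 is a stereocentre bearing one hydrogen and a phenyl group.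

In both members two bonds break, C1-N9 and C7-N6. C1-C3 rises to a double bond, C2-C7 rises to a double bond, and C3-C2 drops to a single bond. N6-N9 becomes the triple bond of dinitrogen.

The varied group stands on C2, which keeps the same three neighbours through the reaction: C3, C7 and the group itself. C2 is next to C7, whose bond to N6 breaks, and two bonds away from C1, whose bond to N9 breaks.

The products are dinitrogen, made of N6 and N9, and an open-chain diene with the phenyl group on C1, the varied group on C2 and a terminal methylene at C7.

The barriers are told in electronic energy, in the gas phase; the energies at both levels rest on the geometries optimised at B3LYP-D3(BJ)/def2-SVP; no lower barrier is named where the two lie within 1.0 kcal/mol; the two barriers have one kind of zero: the reactant at its lowest located minimum.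

At B3LYP/def2-SVP the barrier is 10.0 kcal/mol for the methoxycarbonyloxy member and 11.9 kcal/mol for the methoxymethyl member, a gap of 1.9 kcal/mol with the methoxycarbonyloxy member as the lower.

At B3LYP-D3(BJ)/def2-SVP one finds a barrier of 9.9 kcal/mol for the methoxycarbonyloxy member and of 8.9 kcal/mol for the methoxymethyl member; with 1.0 kcal/mol between the two, the barriers are too close to call.

From B3LYP/def2-SVP to B3LYP-D3(BJ)/def2-SVP the methoxycarbonyloxy member's barrier moves by -0.1 kcal/mol and the methoxymethyl member's by -3.0 kcal/mol; the methoxymethyl member's barrier less the methoxycarbonyloxy member's makes a gap of +1.9 kcal/mol before the change and of -1.0 kcal/mol after, a move of 2.9 kcal/mol.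

For the 315 pairs counted in this class, which 253 reactions make up, 0.4 kcal/mol is the median size of a barrier's move and 0.3 kcal/mol that of a gap's; eight of ten gaps move by 0.8 kcal/mol or less; of the 159 pairs whose gap is called at B3LYP/def2-SVP, the order is kept at B3LYP-D3(BJ)/def2-SVP by 128, turned round by 1 and too close to call for 30; this pair is one of those counted.

With a further pair of the class in view, the gap at B3LYP-D3(BJ)/def2-SVP is estimated as the gap at B3LYP/def2-SVP, plus or minus 0.8 kcal/mol in eight cases of ten; the barriers themselves move somewhat further: 0.4 kcal/mol in the median against 0.3 kcal/mol, less than twice as far; how true either level is lies outside these numbers.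

This pair's own move of the gap, 2.9 kcal/mol, lies beyond the 0.8 kcal/mol of eight in ten; and the order that is called at B3LYP/def2-SVP cannot be called at B3LYP-D3(BJ)/def2-SVP.

How often such an estimate holds was counted on some computed cases of the class; for further cases it may hold less often.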